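How high is the barrier for this amide to swing round, and what does the rest of the molecule do on the way up? Start with the drawing.

`c1cc(ccc1)COc1c(cc(cc1)Cl)Cn1c([cH:2][c:3]([NH:6][C:7](=[O:5])[C@@H:4]2CCCO2)n1)C`

The motion is a rotation around the bond from carbon to nitrogen in an N-aryl amide. The bond in question is C7-N6. C7 carries the carbonyl oxygen O5 and also C4, a ring carbon of a saturated five-membered ring with one oxygen in it. N6 carries H6 and C3, and C3 belongs to a pyrazole, an aromatic five-membered ring with two adjacent nitrogens. C2 is the ring carbon beside C3 and holds the only hydrogen on that ring. The pyrazole also bears a methyl group, and its far nitrogen holds a methylene link to a benzene ring with a chlorine and a benzyloxy group.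

The origin of both geometries and energies is OrbMol v2, which is a neural network potential. The drawing leaves several things open. Which groups swap sides of C7-N6? Where do they sit at the top? Does C7-N6 stretch on the climb, and does N6 stay in plane with its three neighbours? Do the carbonyl and the C7-C4 link respond? Does the pyrazole hold still while the amide turns? And how far apart do the two minima lie?

C3 and H6 trade places: C3 is on the side of O5 in the starting form, H6 in the final form. At the top of the barrier C3 and H6 straddle the carbonyl plane and lean toward O5. The torsion O5-C7-N6-H6 is about 170° in the starting form, 59° at the top of the barrier and about 5° in the final form. The torsion O5-C7-N6-C3 moves from about 5° in the starting form to -67° at the top of the barrier and to about 170° in the final form.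

C7-N6 is 1.44 Å at the top of the barrier, against 1.36 Å in the starting form and 1.37 Å in the final form. In the starting form the total of the bond angles around N6 is 359°, at the top of the barrier about 335°, in the final form 358°. C7-O5 measures 1.20 Å at the top of the barrier, against 1.22 Å in the starting form and 1.21 Å in the final form. C7-C4 moves from 1.53 Å through 1.52 Å at the top of the barrier to 1.53 Å.

Now the pyrazole end. The departure from flat about C3-N6 reads about 0° at the top of the barrier, against about 10° in the starting form and about 40° in the final form. The group joined through C3-N6 turns as well.

The potential mimics ωB97M-V in def2-TZVPD. Energies next, then.

Gas-phase electronic energy is meant, measured from the first minimum, unless noted. The forward climb costs a barrier of 18.4 kcal/mol in electronic energy. The path started from one initial conformer. The thermal correction gives 17.6 kcal/mol as the free energy of activation at 298 K (low modes after Grimme). The final form faces a barrier of 13.8 kcal/mol in electronic energy for the way back. The second minimum sits 4.6 kcal/mol above the first in electronic energy. The free energy of the step at 298 K comes to 3.4 kcal/mol. One caveat goes in my notes before I move on. Only one of the two paths over the top was computed.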